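`CC(C)(C)/[CH:9]=[CH:8]/[CH2:1][N:7]=[N+:6]=[N-:4]>>CC(C)(C)[C@@H:9]([CH:8]=[CH2:1])[N:4]=[N+:6]=[N-:7]`

`C[Si](C)(C)O/[CH:9]=[CH:8]/[CH2:1][N:7]=[N+:6]=[N-:4]>>C[Si](C)(C)O[C@@H:9]([CH:8]=[CH2:1])[N:4]=[N+:6]=[N-:7]`

Read from left to right, both reactions drawn here are of one class: each is a [3,3]-sigmatropic shift of an allylic azide (Winstein rearrangement).

The single change between the two structures is the group on C9: the tert-butyl member carries a tert-butyl group there, and the trimethylsiloxy member carries a trimethylsiloxy group, attached through its oxygen. The rest of the drawing is the same in both. Each reactant has a carbon chain running C1, C8, C9, with the double bond between C8 and C9. The methylene carbon C1 holds an azide group, a row of three nitrogens: N7 is attached to C1, N6 stands in the middle and N4 is the free end. In both reactions, N4-C9 forms and N7-C1 breaks. C1-C8 rises to a double bond, and C8-C9 drops to a single bond. The changed group therefore stands directly on an atom that gains a bond, and it stays on that atom throughout. Each product is an allylic azide in its own right: C9 holds a hydrogen, the member's group, the azide group through N4, and a vinyl group made up of C8 and a terminal C1.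

Each structure is the one optimised at B3LYP-D3(BJ)/def2-SVP, whatever the level of its energy; the kind of energy and the medium stay the same throughout: electronic energy, in the gas phase; at 1.0 kcal/mol or less a gap counts as too close to call; both members' barriers are counted from the reactant at its lowest located minimum.

At M06-2X/def2-TZVP, the tert-butyl member has a barrier of 26.9 kcal/mol and the trimethylsiloxy member one of 25.6 kcal/mol, a gap of 1.3 kcal/mol with the trimethylsiloxy member as the lower.

At ωB97M-V/def2-TZVP the calculation gives 26.3 kcal/mol for the tert-butyl member and 24.8 kcal/mol for the trimethylsiloxy member: the trimethylsiloxy member has the lower barrier, by 1.5 kcal/mol.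

From M06-2X/def2-TZVP to ωB97M-V/def2-TZVP the tert-butyl member's barrier moves by -0.6 kcal/mol and the trimethylsiloxy member's by -0.8 kcal/mol; the gap, the trimethylsiloxy member's barrier less the tert-butyl member's, goes from -1.3 kcal/mol to -1.5 kcal/mol: a move of 0.2 kcal/mol.

With 106 pairs of 82 reactions of this class counted, the median size of a barrier's move is 0.9 kcal/mol, that of a gap's move 0.3 kcal/mol; 0.4 kcal/mol or less is the move of eight gaps in ten; of the 88 pairs whose gap is called at M06-2X/def2-TZVP, the order at ωB97M-V/def2-TZVP is the same in 88, the reverse in none and too close to call in none; this pair is one of those counted.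

Where a further pair of the class comes in, the gap at ωB97M-V/def2-TZVP is usually found within 0.4 kcal/mol of the gap at M06-2X/def2-TZVP; the barriers themselves move at least twice as far: 0.9 kcal/mol in the median against 0.3 kcal/mol; these numbers leave aside how near either level comes to the truth.

For this pair the gap's move is 0.2 kcal/mol: within the 0.4 kcal/mol that covers eight cases of ten; and the order stands: the lower barrier is the trimethylsiloxy member's at M06-2X/def2-TZVP and at ωB97M-V/def2-TZVP.

How often such an estimate holds was counted on some computed cases of the class; for further cases it may hold less often.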